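`c1ccc([N+:1](=[CH2:3])[O-:7])cc1.C1C[CH:9]=[CH:2]1>>c1ccc([N:1]2[CH2:3][C@H:2]3CC[C@H:9]3[O:7]2)cc1`

`COC(=O)C[N+:1](=[CH2:3])[O-:7].C1C[CH:9]=[CH:2]1>>COC(=O)C[N:1]1[CH2:3][C@@H:2]2CC[C@@H:9]2[O:7]1`

One class holds both reactions shown: taken from left to right as drawn, either one is a 1,3-dipolar cycloaddition of a nitrone to an alkene.

The left-hand side of both the phenyl member and the (methoxycarbonyl)methyl member holds the same alkene, cyclobutene, with its double bond between C2 and C9. Beside it stands a separate nitrone with the same three-atom unit in both members: C3 is double-bonded to N1, and N1 carries O7, with a formal plus charge on N1 and a formal minus charge on O7. The right-hand side of each reaction is one molecule, with a five-membered ring of N1, C3, C2, C9 and O7 that shares the C2-C9 edge with the four-membered ring of the cyclobutene. Two bonds form, C3-C2 and O7-C9. The C3-N1 double bond drops to a single bond, and so does the C2-C9 double bond. The formal charges on N1 and O7 are gone. The one group that is changed stands on N1 on both sides: a phenyl ring in the phenyl member, a (methoxycarbonyl)methyl group in the (methoxycarbonyl)methyl member. N1 is itself an atom whose bonds change, and it is bonded to C3 and O7. In the (methoxycarbonyl)methyl group, a methylene carbon is bonded to N1, and the ester group sits one atom further off.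

The same structures, those optimised in the gas phase, are used in both media; the reaction energies compared are electronic ones, from the single level B3LYP-D3(BJ)/def2-SVP; right-hand side less left-hand side, taken between the separate, relaxed molecules of the two sides: that is either member's reaction energy; which member has the lower, that is the more negative, reaction energy is said only for differences above 1.0 kcal/mol.

In the gas phase the reaction energy of the phenyl member is -45.5 kcal/mol and that of the (methoxycarbonyl)methyl member -43.8 kcal/mol, so that the phenyl member lies 1.7 kcal/mol lower.

The phenyl member has a reaction energy of -44.0 kcal/mol in a conductor-like polarizable continuum model of toluene, the (methoxycarbonyl)methyl member one of -41.2 kcal/mol, so that the phenyl member lies 2.8 kcal/mol lower.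

On paper, the (methoxycarbonyl)methyl member's reaction forwards and the phenyl member's backwards add up to an exchange, whose energy is the (methoxycarbonyl)methyl member's reaction energy less the phenyl member's.

From the gas phase to the conductor-like model of toluene, +1.5 kcal/mol is the shift of the phenyl member's reaction energy and +2.6 kcal/mol that of the (methoxycarbonyl)methyl member's; that takes the difference from +1.7 kcal/mol to +2.8 kcal/mol: a change of 1.1 kcal/mol.

Within the class (542 counted pairs from 654 reactions), a reaction energy shifts by 2.2 kcal/mol in the median, a difference by 0.4 kcal/mol (sizes only); eight in ten differences change by 0.8 kcal/mol at most; of 389 pairs with a lower member in the gas phase, that member is still the lower in the conductor-like model of toluene in 359, the other one in none, and the call is too close in 30; this pair is one of the pairs counted for the class.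

For one more pair from the class, take the difference in the conductor-like model of toluene to be its value in the gas phase: within 0.8 kcal/mol of that value eight times out of ten; of the 389 ranked pairs the ranking survives in 359; for a single reaction energy the median shift is 2.2 kcal/mol: at least twice a difference's 0.4 kcal/mol; whether the continuum model is right in itself, these counts do not say.

This pair's own difference changes by 1.1 kcal/mol between the two settings, outside the rule's 0.8 kcal/mol; the phenyl member stays the lower member, in the gas phase and in the conductor-like model of toluene.

How often such an estimate holds was counted on some computed cases of the class; for further cases it may hold less often.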